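Begin with what the forecaster could see, and what it could not. It had the two structures, the bonds that change, the level, the medium and the questions asked. It had no number from the calculation. Put yourself in the same seat for a moment.

Here is the reaction as drawn: `O=[N+]([O-])c1ccc([N:4]=[N+:1]=[N-:7])cc1.CC(=O)[C:6]#[CH:9]>>CC(=O)[c:6]1[n:4](-c2ccc([N+](=O)[O-])cc2)[n:1][n:7][cH:9]1`. As drawn, from left to right, this step is a 1,3-dipolar cycloaddition of an azide to an alkyne. Partner A is `[N-:7]=[N+:1]=[N:4]c1ccc([N+](=O)[O-])cc1`, which bears N1, N4 and N7, and partner B is `[CH:9]#[C:6]C(C)=O`, which bears C6 and C9.

Read the drawing with me. N4 is the nitrogen joined to the nitrophenyl ring, N1 is the central nitrogen and N7 is the terminal one. C6 carries the acetyl group and C9 carries a hydrogen. Two bonds form, N4-C6 and N7-C9. The product as drawn has a five-membered ring with three nitrogens in a row.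

What would you say from this alone? The forecaster mistook N7 for the nucleophilic end, which in an azide is the substituted nitrogen, here N4. It reasoned that the acetyl group would polarise the alkyne and leave C9 as the electrophilic end. It expected the filled orbital of the azide to meet the empty orbital of the alkyne, and from its mistaken premise about N7 it reasoned that this pairing would favour N7-C9. The forecaster pictured N7-C9 as the shorter forming bond at the transition state. It expected N4-C6 to be stretched further by the aryl ring and the acetyl group meeting at that end.

And the look of the transition state? The forecaster reasoned that a strongly exergonic closure of the ring would make it early.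

What about the height? It expected the joining of two molecules to carry a free-energy cost. It expected the acetyl group to ease the enthalpic part, and it expected the placement of acetyl beside aryl to push the barrier back up. The forecaster concluded with one figure for the barrier.

Now open the calculation. What sort of saddle point is it? The optimised structure carries a single imaginary frequency of 405i cm-1, and the path has a single stage.

Next, the two forming bonds. Take the bond at the nitrogen that bears the aryl ring, where you find N4-C6 at 2.26 Å at the transition state; the forecast of 2.30 Å for N4-C6 is 0.04 Å longer than the calculated value and counts as a hit. At the terminal nitrogen you meet N7-C9 at 2.07 Å. The forecast of 2.10 Å for N7-C9 is 0.03 Å longer than the calculated value and counts as a hit. Where do these bonds end up? The path closes with N4-C6 at 1.38 Å at the product end of the path and N7-C9 at 1.35 Å.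

How far have they come by the saddle point? To answer that you need a scale: by bond order is meant the Wiberg bond order in the IAO basis, by charge the IAO charge, at B3LYP-D3(BJ)/def2-SVP. On that scale the forming bonds show a bond order of 0.24 for N4-C6 at the transition state and a bond order of 0.35 for N7-C9. Among the bonds already drawn in the partners, the calculation has a bond order of 2.10 for N1-N7 and a bond order of 2.48 for C6-C9. Put as progress, N4-C6 has made 20% of its change in bond order, and N7-C9 has made 25% of its change in bond order. On average the two forming bonds stand at 22% of their change in bond order. The structure also has a synchronicity of 0.89 at the transition state, and at the transition state, N7-C9 and N4-C6 are about equally far along. The blind forecast that the transition state would be early holds: the transition state is early.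

Now for energy, and you need the ground rules before any figure: here the level is B3LYP-D3(BJ)/def2-TZVP//B3LYP-D3(BJ)/def2-SVP in the gas phase, energies are told in free energy (low modes after Grimme, 1 M) and a barrier is measured from the separated molecules, save where something else is named. What does it take to bring the partners into their saddle-point shapes? Partner A pays an electronic distortion energy of partner A of 17.6 kcal/mol at B3LYP-D3(BJ)/def2-SVP in the gas phase. Partner B pays an electronic distortion energy of partner B of 8.8 kcal/mol at B3LYP-D3(BJ)/def2-SVP in the gas phase. Beside them stands an electronic interaction energy of -16.0 kcal/mol between the two distorted partners at the transition state at B3LYP-D3(BJ)/def2-SVP in the gas phase. The calculation then arrives at a barrier of 10.5 kcal/mol at B3LYP-D3(BJ)/def2-SVP in the gas phase, in electronic energy, above the separated molecules.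

And the far side of the barrier? The whole step comes to a -46.7 kcal/mol reaction energy at B3LYP-D3(BJ)/def2-TZVP//B3LYP-D3(BJ)/def2-SVP in the gas phase, in free energy (low modes after Grimme, 1 M), between the separate, relaxed molecules of the two sides.

How high, then, is the barrier in free energy? Level by level, the barrier in free energy (low modes after Grimme, 1 M) above the separated molecules in the gas phase, always with the saddle point and the minima on both sides as optimised at B3LYP-D3(BJ)/def2-SVP, comes to 22.8 kcal/mol at B3LYP-D3(BJ)/def2-SVP, 27.5 kcal/mol at B3LYP/6-31G(d), 29.5 kcal/mol at M06-2X/6-311+G(d,p), 26.1 kcal/mol at PBE0-D3(BJ)/def2-TZVP and 26.9 kcal/mol at B3LYP-D3(BJ)/def2-TZVP. The blind forecast of 26.0 kcal/mol for the barrier in free energy (low modes after Grimme, 1 M) above the separated molecules at B3LYP-D3(BJ)/def2-TZVP//B3LYP-D3(BJ)/def2-SVP in the gas phase lies 0.9 kcal/mol under the calculated value and counts as a hit.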